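`COC[CH2:9][OH:8].C/[N:7]=[CH:6]/CCC#N`

C9 bears the hydroxyl oxygen O8, a methoxymethyl group and two hydrogens, one of them H9. O8 carries H8. The imine carbon C6 bears one hydrogen and a chain that ends in a cyano group, and the imine nitrogen N7 bears a methyl group. The reaction as drawn is `COC[CH2:9][OH:8].C/[N:7]=[CH:6]/CCC#N>>COC[CH:9]=[O:8].C[NH:7][CH2:6]CCC#N`.

The step drawn here, read from left to right, is an uncatalysed transfer of two hydrogens from an alcohol to an imine.

What must change? H9 passes from C9 to C6, and H8 passes from O8 to N7. H9-C6 and H8-N7 form, while H9-C9 and O8-H8 break. C9-O8 gains double-bond character and C6-N7 drops to a single bond.

What should this cost? The forecaster reasoned that the step would be costly with no metal or acid present. It thought the hydride-like hydrogen would move between two carbons that are only weakly activated. The forecaster argued that this shift and the assembly of the cyclic arrangement would set the barrier.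

And the energy of the reaction? The forecaster judged that the new carbonyl would roughly compensate for the lost imine double bond. It reasoned that imine reduction should give slightly more than aldehyde reduction, and it expected a step close to thermoneutral and mildly downhill.

How high does the saddle point stand? Unless something else is named, barriers are counted from the separated molecules and given in electronic energy, in the gas phase, at ωB97M-V/def2-TZVP//B3LYP-D3(BJ)/def2-SVP. The calculation places the step at a barrier of 31.0 kcal/mol above the separated molecules, in electronic energy at ωB97M-V/def2-TZVP//B3LYP-D3(BJ)/def2-SVP in the gas phase. The blind forecast of 38.0 kcal/mol for the barrier in electronic energy above the separated molecules at ωB97M-V/def2-TZVP//B3LYP-D3(BJ)/def2-SVP in the gas phase was 7.0 kcal/mol too high.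

Does that barrier depend on the kind of energy? With zero-point energy the step stands at a barrier of 29.1 kcal/mol above the separated molecules, in electronic energy with zero-point energy at ωB97M-V/def2-TZVP//B3LYP-D3(BJ)/def2-SVP in the gas phase. The enthalpy of activation is the difference in enthalpy between the transition state and the starting point of the count. Next comes a barrier of 28.6 kcal/mol above the separated molecules, in enthalpy at ωB97M-V/def2-TZVP//B3LYP-D3(BJ)/def2-SVP in the gas phase. Free energy opens with a harmonic treatment of the vibrations, which gives a barrier of 41.5 kcal/mol above the separated molecules, in free energy (harmonic, 1 atm) at ωB97M-V/def2-TZVP//B3LYP-D3(BJ)/def2-SVP in the gas phase. The low-mode treatment then gives a barrier of 42.5 kcal/mol above the separated molecules, in free energy (low modes after Grimme, 1 atm) at ωB97M-V/def2-TZVP//B3LYP-D3(BJ)/def2-SVP in the gas phase. A change of standard state brings a barrier of 39.6 kcal/mol above the separated molecules, in free energy (harmonic, 1 M) at ωB97M-V/def2-TZVP//B3LYP-D3(BJ)/def2-SVP in the gas phase. For the low-mode treatment the same change brings a barrier of 40.6 kcal/mol above the separated molecules, in free energy (low modes after Grimme, 1 M) at ωB97M-V/def2-TZVP//B3LYP-D3(BJ)/def2-SVP in the gas phase.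

From where is the climb counted? So far the zero has been the separated molecules. The complex of the two partners offers a second zero. Taking that complex as the zero, the calculation finds a barrier of 36.0 kcal/mol above the complex of the two partners, in electronic energy at ωB97M-V/def2-TZVP//B3LYP-D3(BJ)/def2-SVP in the gas phase. The free energy from that zero comes to a barrier of 34.3 kcal/mol above the complex of the two partners, in free energy (harmonic, 1 M) at ωB97M-V/def2-TZVP//B3LYP-D3(BJ)/def2-SVP in the gas phase. Counted from the complex of the two partners the barrier in electronic energy at B3LYP-D3(BJ)/def2-SVP in the gas phase is 9.3 kcal/mol higher than counted from the separated molecules. One caution: in a basis of this size each partner borrows the other's basis functions once the two are close, which lowers the complex and the transition state by a few kcal/mol against the separated molecules (basis-set superposition).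

Where does the step lead? The step has a reaction energy of -0.4 kcal/mol between the separate, relaxed molecules of the two sides, in electronic energy at ωB97M-V/def2-TZVP//B3LYP-D3(BJ)/def2-SVP in the gas phase. The blind forecast of -3.0 kcal/mol for the reaction energy in electronic energy between the separate, relaxed molecules of the two sides at ωB97M-V/def2-TZVP//B3LYP-D3(BJ)/def2-SVP in the gas phase was 2.6 kcal/mol too low. The path has a reaction energy of 1.2 kcal/mol between the minima at the two ends of the path, in electronic energy at ωB97M-V/def2-TZVP//B3LYP-D3(BJ)/def2-SVP in the gas phase. The same path has a reaction energy of 1.7 kcal/mol between the minima at the two ends of the path, in electronic energy at B3LYP-D3(BJ)/def2-SVP in the gas phase.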